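Which bonds change, and between which labelled atoms, in `C[C@@:7]1(c2cccnc2)[CH2:1][C:9](=O)[O:4]1>>C[C:7](c1cccnc1)=[CH2:1].O=[C:9]=[O:4]`? The step drawn here, read from left to right, is a loss of carbon dioxide from a beta-lactone ([2+2] cycloreversion to an alkene). C1-C9 and C7-O4 break, C1-C7 rises to a double bond, and O4-C9 rises to a double bond. The reactant `C[C@@:7]1(c2cccnc2)[CH2:1][C:9](=O)[O:4]1` holds a four-membered ring of C7, C1, C9 and O4. C9 is the carbonyl carbon of that ring: it bears an exocyclic oxygen by a double bond, and O4 and C1 by single bonds. C1 is a methylene carbon with two hydrogens. C7 is the stereocentre of the drawing: besides C1 and O4 it carries a methyl group and a pyridine ring, attached through a ring carbon that has one other ring carbon between it and the ring nitrogen. C9 and its two oxygens make up `O=[C:9]=[O:4]`. C1 and C7 stand in the alkene `C[C:7](c1cccnc1)=[CH2:1]`, where C1 is the methylene end and the drawing has no stereocentre. The zero of every barrier is the reactant at its lowest located minimum; a solvent model enters by single points alone, on the geometries optimised in the gas phase; barriers are told in electronic energy, at B3LYP-D3(BJ)/def2-SVP. This step's barrier stands at 31.4 kcal/mol in the gas phase and at 28.3 kcal/mol in a conductor-like polarizable continuum model of toluene, and the shift is -3.1 kcal/mol. Across the 172 steps counted in this class, the median shift of the barrier is -2.1 kcal/mol; eight of ten lie between -3.5 kcal/mol and -0.3 kcal/mol; this step belongs to those counted and lies within that span. If a further step of this class is in question, its barrier in the gas phase less 2.1 kcal/mol stands for the one in the conductor-like model of toluene, in most cases within 1.8 kcal/mol, the span's greatest distance from the median; what the margin covers is the shift's spread among the counted steps, not a model's error; more than half of the median shift is margin here (1.8 kcal/mol of 2.1 kcal/mol): the direction carries to a further step, the size much less so. Taking this step as the case, 31.4 kcal/mol less 2.1 kcal/mol is 29.3 kcal/mol, and the calculation in the conductor-like model of toluene has 28.3 kcal/mol, so that 1.0 kcal/mol lies between the two, inside the margin; the barrier in the gas phase, left as it is, lies 3.1 kcal/mol from the value computed in the conductor-like model of toluene.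

How often such an estimate holds was counted on some computed cases of the class; for further cases it may hold less often.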